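How high is the barrier for the motion marked in this molecule? To answer, begin with the drawing: `Cn1cc(C(=O)[c:5]2nn(-c3ccccc3)n[c:3]2[NH:2][C:1](c2cn[nH]c2N)=[O:4])c2ccccc21`. Behind coordinates and energies stands the neural network potential OrbMol v2.

C1, N2 and O4 form an amide. C1 is the carbonyl carbon, doubly bonded to O4 and singly bonded to N2, and its remaining bond goes to a carbon of a pyrazole ring. That ring keeps an amino group on the neighbouring carbon and a hydrogen on one ring nitrogen. N2 carries H2 and C3, and C3 belongs to a triazole ring whose central nitrogen bears a phenyl group. C5, the ring neighbour of C3, holds a ketone whose other side is an indole with a methyl group on its nitrogen. What happens here is a rotation around the carbon-nitrogen bond of an N-aryl amide. The turning halves are the pyrazole with its carbonyl at one end of the bond and the triazole with its ketone at the other.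

The drawing leaves several things open. Which substituent of N2 faces O4, and does that change? How far do the torsions travel? Does the C1-N2 bond stretch at the saddle, and does the carbonyl respond? Does N2 stay flat on the way, or fold? Does anything happen about N2-C3 as well? How much energy separates the forms?

Take the sides of the amide first. C3 and H2 trade places: C3 is on the side of O4 in the starting form, H2 in the final form. The torsions put figures on the turn. At the top of the barrier the dihedral angle O4-C1-N2-H2 comes to 69°; it is about 175° in the starting form and about 10° in the final form. The torsion angle O4-C1-N2-C3 reads -64° at the top of the barrier, against about 0° in the starting form and about -145° in the final form. At the top of the barrier C3 and H2 straddle the carbonyl plane and lean toward O4. The bond lengths come next. In the starting form C1-N2 is 1.38 Å, at the top of the barrier 1.45 Å, in the final form 1.39 Å. C1-O4 moves from 1.22 Å in the starting form to 1.22 Å at the top of the barrier and to 1.23 Å in the final form. The nitrogen itself settles the question of folding. The angle sum at N2 moves from 360° through about 345° at the top of the barrier to 356°. The bond to the triazole ring answers the last question of shape. At the top of the barrier the departure from flat about C3-N2 comes to about 30°; it is about 5° in the starting form and about 10° in the final form. The potential was built to copy ωB97M-V in def2-TZVPD. With the shapes in hand, the energies remain. Values are gas-phase electronic energy, counted from the starting form. The molecule makes a climb of 10.9 kcal/mol to the saddle point. One initial conformer underlies the barrier. The second minimum sits 3.0 kcal/mol above the first. The profile also holds a return barrier of 7.9 kcal/mol. Just one of the two ways over the top was computed.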